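What could the forecaster see? Only the drawn structures, the list of bonds that change, and the method. It saw no energy and no geometry of the saddle point. I take the same view to begin with.

The reactant is `C[C:5]1([CH:1]2C[N:9]2C)N[C:4]1=O`. I read it off. C5 sits in a three-membered ring beside the carbonyl carbon C4 and a ring nitrogen. C5 also carries a methyl group and C1. C1 sits in a three-membered ring with N9, and N9 carries a methyl group. The product is `C[C:5]1=[CH:1]C[N:9](C)[C:4](=O)N1`, a single six-membered ring. I commit to the bond list. C4-C5 breaks. N9-C1 breaks. N9-C4 forms. C5-C1 rises to a double bond. The reacting atoms N9, C1, C5 and C4 make a ring of four at the transition state.

Now the forecast. The forecaster reasoned that two small rings would open into one six-membered ring. It reasoned that the product should therefore be very stable against the reactant. The forecaster thought the cost would lie in breaking the ring carbon-carbon bond while the attack by N9 was only partly developed. It expected the four-centre arrangement to add to that cost. The forecaster argued that the ring nitrogen next to C5 could steady positive character on C5, and that the carbonyl oxygen could take up negative character. The barrier was expected to be demanding but reachable. Because the product was thought to be so stable, the forecaster expected an early transition state. It expected the new bond from N9 to C4 to be long there, and it expected C4-C5 to be stretched to about the same distance.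

Now the calculation. I look at geometry before anything else. The saddle point shows 1.64 Å for C4-C5 and 1.87 Å for N9-C1 and 1.84 Å for N9-C4 at the transition state. On the two bonds at N9: N9-C1 at the transition state, 1.87 Å, and N9-C4, 1.84 Å, are about the same.

Next I want bond orders. A word on what they mean: the bond orders are of Wiberg's kind, in the IAO basis and the charges are IAO charges, at B3LYP-D3(BJ)/def2-SVP on the data set's geometries. The calculation gives a bond order of 0.58 for C4-C5 at the transition state, a bond order of 0.51 for N9-C1 and a bond order of 0.50 for N9-C4. For the bond that becomes the alkene it gives a bond order of 1.16 for C5-C1. On how far each has come: C4-C5 has made 34% of its change in bond order, and N9-C1 has made 47% of its change in bond order. For the new bond, N9-C4 has made 43% of its change in bond order. Again on the two bonds at N9: N9-C1 and N9-C4 are about equally far along at the transition state. Over all three, on average the three forming and breaking bonds stand at 42% of their change in bond order at the transition state.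

I check the charges as well. The calculation gives C4 with a charge of 0.49 e and N9 with a charge of -0.27 e. The two carbons of the coming alkene show C1 with a charge of -0.01 e and C5 with a charge of -0.01 e.

Now I need energies. The convention: energies are given in electronic energy at B3LYP-D3/TZVP in the gas phase, unless something else is named, and a barrier is counted from the reactant as the data set optimised it on its own. The RGD1 data set gives the energies, at B3LYP-D3/TZVP; ours, on the set's geometries, are the bond orders and charges, at B3LYP-D3(BJ)/def2-SVP; the set assigned the saddle point to this reaction with a trained classifier, and it reports no path followed from it at a DFT level. The data set lists this step in the opposite direction: the side told here as the reactant is the one that it lists as the product, and the barrier told here is counted from the data set's own energies of the saddle point and of that side.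

How high is the climb? The calculation gives a barrier in electronic energy at B3LYP-D3/TZVP in the gas phase (above the reactant as the data set optimised it on its own) that comes to 49.4 kcal/mol. What does the step release? The calculation gives a reaction energy in electronic energy at B3LYP-D3/TZVP in the gas phase (between the molecules of the two sides, each as the data set optimised it on its own) that comes to -69.4 kcal/mol. For the way back it gives a reverse barrier of 118.8 kcal/mol in electronic energy at B3LYP-D3/TZVP in the gas phase (above the product as the data set optimised it on its own).

Now item by item. On the barrier: the blind forecast of 31.0 kcal/mol for the barrier in electronic energy at B3LYP-D3/TZVP in the gas phase (above the reactant as the data set optimised it on its own) lies 18.4 kcal/mol under the calculated value. On the place of the saddle point: the blind forecast that the transition state would be early does not hold: this is a central transition state. On the breaking carbon-carbon bond: the blind forecast of 2.05 Å for C4-C5 at the transition state is 0.41 Å longer than the calculated value. On the new bond at N9: the forecast of 2.00 Å for N9-C4 is 0.16 Å longer than the calculated value.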